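Bonds to make and break in `[N-:9]=[N+:2]=[O:5].CC(C)[C:6]#[C:1]C>>CC(C)[c:6]1[n:9][n:2][o:5][c:1]1C`: O5-C1 and N9-C6 are the two that form, and no bond is drawn as breaking. As drawn, from left to right, this step is a 1,3-dipolar cycloaddition of nitrous oxide to an alkyne. Nitrous oxide is a chain of three atoms, N9, N2 and O5, joined by double bonds, with a formal negative charge on the terminal N9 and a formal positive charge on the central N2. The alkyne holds its triple bond between C1 and C6; C1 carries a methyl group and C6 an isopropyl group. The product is a five-membered ring: O5 sits between N2 and C1, N9 between N2 and C6, and the methyl and isopropyl groups stand on neighbouring ring carbons. Neither formal charge of the chain remains as drawn. Every barrier here is an electronic energy at B3LYP-D3(BJ)/def2-SVP; a solvent model enters by single points alone, on the geometries optimised in the gas phase; a barrier is counted from the separated molecules. This step's barrier stands at 22.7 kcal/mol in the gas phase and at 23.7 kcal/mol in a conductor-like polarizable continuum model of toluene; the shift with the change of medium is +1.0 kcal/mol. Looking at all 99 counted steps of this class, eight of ten shifts lie from +0.8 kcal/mol to +1.3 kcal/mol, around a median of +1.0 kcal/mol; this step, itself counted, lies within that span. With a further step of the class in view, add 1.0 kcal/mol to the value in the gas phase, and the result estimates that step's barrier in the conductor-like model of toluene, plus or minus 0.3 kcal/mol, the farthest that the span runs from its median; the margin tells how well the one medium's barrier can stand in for the other's, nothing on the continuum model's accuracy. For the step at hand, 22.7 kcal/mol plus 1.0 kcal/mol gives 23.7 kcal/mol, the very value computed in the conductor-like model of toluene, to the tenth; the barrier in the gas phase, left as it is, lies 1.0 kcal/mol from the value computed in the conductor-like model of toluene.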